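How far does the barrier of this ring opening move between two kinds of calculation on one set of geometries, does the step go with its class, and what is to be allowed for on a next step of that class? In the reaction as drawn, `C1[C:1](=[O:8])[CH2:6][CH:3]1[OH:2]>>C([C:1]([OH:8])=[CH2:6])[CH:3]=[O:2]`, a ketone sits on C1 and a hydroxyl group on C3, with the methylene carbon C6 bonded to both. What changes in this step is this: a hydrogen-oxygen bond forms, a carbon-carbon bond breaks, a hydrogen-oxygen bond breaks, a carbon-carbon single bond becomes a double bond, a carbon-oxygen single bond becomes a double bond and a carbon-oxygen double bond becomes a single bond; the class of this step holds steps that start from one molecule, taken from two public data sets and computed anew, that share one pattern of such changes with it. In the steps of one class the same bonds change and the same ones share an atom; the members have at most 10 non-hydrogen atoms. The reactant is a four-membered carbon ring. Its fourth ring atom is an unlabelled methylene carbon, which also joins C1 and C3. O8 is the carbonyl oxygen on C1, while C3 bears one hydrogen and the oxygen O2, and H2 sits on O2. In this step C3-C6 breaks and the ring opens. O2-H2 breaks and O8-H2 forms. C1-O8 drops to a single bond, while C1-C6 and O2-C3 each rise to a double bond. At the saddle point the reacting atoms form a ring of six atoms. The product is an open chain with two new groups: an enol, in which C1 bears the hydroxyl group of O8 and a double bond to the terminal methylene C6, and an aldehyde, in which C3 bears a double bond to O2. On geometries from B3LYP-D3(BJ)/def2-SVP throughout: electronic energies in the gas phase, with barriers from the minimum at the reactant end of the path. At B3LYP/def2-SVP this step's barrier is 32.7 kcal/mol, at B3LYP-D3(BJ)/def2-SVP 31.9 kcal/mol: a move by -0.8 kcal/mol. That move has a median of -0.5 kcal/mol in its class (36 steps computed alike) and runs from -0.8 kcal/mol to 0.0 kcal/mol in eight of ten: this step lies at the lower edge of that span. A small median move, -0.5 kcal/mol: the allowance is what to mind; for a next step computed alike expect the barrier at B3LYP-D3(BJ)/def2-SVP within 0.5 kcal/mol of its barrier at B3LYP/def2-SVP plus the class's median: the sum lay that near in eight of ten or more of the steps counted. Taken as it is, this step's barrier at B3LYP/def2-SVP misses the one at B3LYP-D3(BJ)/def2-SVP by 0.8 kcal/mol; the sum with the median, 32.2 kcal/mol, is 0.3 kcal/mol off, within the allowance. This step belongs to the 36 steps counted.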